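The bonds to be made and broken are read from the drawing `CCO/[CH:5]=[CH:6]\[CH2:3][N:1]=[N+:4]=[N-:9]>>CCO[C@@H:5]([CH:6]=[CH2:3])[N:9]=[N+:4]=[N-:1]`: N9-C5 forms and N1-C3 breaks. As drawn, from left to right, this step is a [3,3]-sigmatropic shift of an allylic azide (Winstein rearrangement). The reactant carries an ethoxy group on C5, which also bears one hydrogen and is double-bonded to C6. C6 is joined to the methylene carbon C3, and C3 bears the azide through N1. The azide chain runs N1, N4, N9, with N9 as its terminal nitrogen. The ethoxy group and C3 stand cis across the C6-C5 double bond as drawn. In the same step, C3-C6 rises to a double bond and C6-C5 drops to a single bond. The product has a new vinyl group, C6 and C3, on C5, a stereocentre as drawn that now bears the azide through N9, and N1 is the new terminal nitrogen. The two barriers told here count from the reactant at its lowest located minimum; in this class one molecule passes through the saddle point; all at B3LYP-D3(BJ)/def2-SVP in the gas phase, the geometries and harmonic frequencies too. To the electronic barrier is added the change in zero-point energy, the energy that a molecule's vibrations keep even at absolute zero. The electronic barrier of this step, 21.7 kcal/mol, becomes 20.5 kcal/mol with zero-point energy: the correction amounts to -1.2 kcal/mol. 71 steps of the class are counted: their median correction is -1.4 kcal/mol, and four of five run from -1.6 kcal/mol to -1.1 kcal/mol; this step's correction lies inside that range. With 1.4 kcal/mol taken off, the electronic barrier met the barrier with zero-point energy within 0.3 kcal/mol in at least four of five counted steps; the same serves for a further step of the class. Checked on this step itself: 20.3 kcal/mol from the rule, 20.5 kcal/mol from the calculation, a distance of 0.2 kcal/mol, inside the margin.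

How often such an estimate holds was counted on some computed cases of the class; for further cases it may hold less often.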